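The diene `[CH2:2]=[CH:6]/[CH:3]=[CH:1]/Cl` carries a chlorine on its terminus C1, while its other terminus C2 is a plain methylene end. The reaction as drawn, `Cl/[CH:1]=[CH:3]/[CH:6]=[CH2:2].Fc1c(F)c(F)c(C[CH:9]=[O:7])c(F)c1F>>Fc1c(F)c(F)c(C[C@@H:9]2[C@H:1](Cl)[CH:3]=[CH:6][CH2:2][O:7]2)c(F)c1F`, joins C1 to the carbonyl carbon C9 and C2 to the carbonyl oxygen O7. C9-O7, C1-C3 and C2-C6 drop to single bonds, C3-C6 rises to a double bond, and a six-membered ring with one oxygen closes. In both aldehydes C9 bears a methylene group. The varied group is bonded to that methylene, two bonds away from C9: pentafluorophenyl in `[O:7]=[CH:9]Cc1c(F)c(F)c(F)c(F)c1F`, dimethylcarbamoyl in `CN(C)C(=O)C[CH:9]=[O:7]`. From the structures one would expect the carbonyl to be a reluctant partner whose reactivity depends on how electrophilic C9 is. The forecaster reasoned that the pentafluorophenyl group would pull electrons through the methylene and make C9 more receptive to the diene terminus. The dimethylcarbamoyl group should also withdraw electrons, but its amide nitrogen should soften that pull. The forecaster thought that the large pentafluorophenyl ring would also make a wider contact with the diene than the amide could. The forecaster expected the lower barrier for the pentafluorophenyl member, and it guessed the size of the gap as well. The setting, unless another is named: electronic energy, ωB97M-V/def2-TZVP//B3LYP-D3(BJ)/def2-SVP, the gas phase, with a barrier measured from the separated molecules. On the order of the two barriers, the blind forecast that the pentafluorophenyl member would have the lower barrier holds: the barrier in electronic energy above the separated molecules at ωB97M-V/def2-TZVP//B3LYP-D3(BJ)/def2-SVP in the gas phase for the pentafluorophenyl member, 24.1 kcal/mol, is lower than that for the dimethylcarbamoyl member, 25.4 kcal/mol. The blind forecast of 2.0 kcal/mol for the gap by which the pentafluorophenyl member would lie below the other, both barriers taken in electronic energy above the separated molecules at ωB97M-V/def2-TZVP//B3LYP-D3(BJ)/def2-SVP in the gas phase, came out 0.7 kcal/mol too large, which counts as a hit. In the calculation, the barrier in electronic energy above the separated molecules at ωB97M-V/def2-TZVP//B3LYP-D3(BJ)/def2-SVP in the gas phase of the pentafluorophenyl member lies 1.3 kcal/mol below that of the dimethylcarbamoyl member. Each member has an endo transition state in which the reacting atoms form a ring of six atoms. The varied group stands on the methylene next to C9. The bond to look at next is C1-C9, and then C2-O7. Here by bond order is meant the Wiberg bond order in the IAO basis, at B3LYP-D3(BJ)/def2-SVP. The two members are about the same in the C1-C9 distance, the C2-O7 distance, the share of its change in bond order that C1-C9 has made and the share of its change in bond order that C2-O7 has made, all at the transition state. For the place of the saddle point on the path, the transition state is central in both members. The step ends in `Fc1c(F)c(F)c(C[C@H]2OCC=C[C@H]2Cl)c(F)c1F` and `CN(C)C(=O)C[C@@H]1OCC=C[C@@H]1Cl`, and for these two products the reaction energy in electronic energy between the separate, relaxed molecules of the two sides at ωB97M-V/def2-TZVP//B3LYP-D3(BJ)/def2-SVP in the gas phase for the dimethylcarbamoyl member, -30.5 kcal/mol, is lower than that for the pentafluorophenyl member, -27.3 kcal/mol. Last, the barrier in electronic energy above the separated molecules at B3LYP-D3(BJ)/def2-SVP in the gas phase for the pentafluorophenyl member, 17.2 kcal/mol, is lower than that for the dimethylcarbamoyl member, 19.4 kcal/mol.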